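Two substituents sit on the atoms that the new bond joins in `C[Si](C)(C)O/[CH:7]=[CH:4]/[O:3][CH2:9]/[CH:2]=[CH:8]/C>>C[Si](C)(C)O[C@H:7]([C@H:8](C)[CH:2]=[CH2:9])[CH:4]=[O:3]`: a trimethylsilyloxy group on C7 and a methyl group on C8. O3 links C4 to the methylene carbon C9, and C2 stands between C9 and C8. Setting the two sides of the drawing against each other, C7-C8 forms and O3-C9 breaks. C4-O3 rises to a double bond and C9-C2 rises to a double bond, while C7-C4 drops to a single bond and C2-C8 drops to a single bond. The product carries an aldehyde group at C4 and a terminal alkene at C2, and C7 and C8 are drawn as stereocentres.

The step drawn here, read from left to right, is a Claisen-type [3,3]-sigmatropic rearrangement of an allyl vinyl or allyl aryl ether, sulfide or amine.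

The saddle point and the minima on both sides were optimised at B3LYP-D3(BJ)/def2-SVP in the gas phase, and every other level discussed here is a single point on those structures. At the saddle point the reacting atoms form a ring of six atoms, in a boat shape. Two questions are open. How high is the barrier on these structures, and what is the reaction energy? And how far do those numbers differ from one level to another?

Unless the sentence names something else, read every energy as electronic energy at B3LYP-D3(BJ)/def2-SVP in the gas phase and every barrier as measured from the reactant at its lowest located minimum.

For the level of the geometry itself, the calculation gives a 23.9 kcal/mol barrier at B3LYP-D3(BJ)/def2-SVP in the gas phase, in electronic energy, above the reactant at its lowest located minimum. The step as a whole comes with a -17.8 kcal/mol reaction energy at B3LYP-D3(BJ)/def2-SVP in the gas phase, in electronic energy, between the reactant and the product, each at its lowest located minimum.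

The first single point, B3LYP/def2-SVP, keeps the basis set of the geometry's own level. The climb from the reactant there comes out as a 27.8 kcal/mol barrier at B3LYP/def2-SVP//B3LYP-D3(BJ)/def2-SVP in the gas phase, in electronic energy, above the reactant at its lowest located minimum. For the overall step the computed value is a -15.4 kcal/mol reaction energy at B3LYP/def2-SVP//B3LYP-D3(BJ)/def2-SVP in the gas phase, in electronic energy, between the reactant and the product, each at its lowest located minimum. Set against B3LYP-D3(BJ)/def2-SVP, B3LYP/def2-SVP//B3LYP-D3(BJ)/def2-SVP raises the barrier, counted from the reactant at its lowest located minimum, by 3.9 kcal/mol; both barriers are in electronic energy in the gas phase.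

The next two levels share one basis set. The first of them yields a 34.3 kcal/mol barrier at M06-2X/def2-TZVP//B3LYP-D3(BJ)/def2-SVP in the gas phase, in electronic energy, above the reactant at its lowest located minimum. Its value for the overall step is a -15.7 kcal/mol reaction energy at M06-2X/def2-TZVP//B3LYP-D3(BJ)/def2-SVP in the gas phase, in electronic energy, between the reactant and the product, each at its lowest located minimum. Set against B3LYP-D3(BJ)/def2-SVP, M06-2X/def2-TZVP//B3LYP-D3(BJ)/def2-SVP raises the barrier, counted from the reactant at its lowest located minimum, by 10.4 kcal/mol; both barriers are in electronic energy in the gas phase.

The second of the pair yields a 33.2 kcal/mol barrier at ωB97M-V/def2-TZVP//B3LYP-D3(BJ)/def2-SVP in the gas phase, in electronic energy, above the reactant at its lowest located minimum. Beside it stands a -18.3 kcal/mol reaction energy at ωB97M-V/def2-TZVP//B3LYP-D3(BJ)/def2-SVP in the gas phase, in electronic energy, between the reactant and the product, each at its lowest located minimum. Set against B3LYP-D3(BJ)/def2-SVP, ωB97M-V/def2-TZVP//B3LYP-D3(BJ)/def2-SVP raises the barrier, counted from the reactant at its lowest located minimum, by 9.3 kcal/mol; both barriers are in electronic energy in the gas phase.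

The remaining level has a basis set of its own. On the same structures it gives a 30.6 kcal/mol barrier at ωB97X-D/6-311+G(d,p)//B3LYP-D3(BJ)/def2-SVP in the gas phase, in electronic energy, above the reactant at its lowest located minimum. For the overall step it gives a -19.2 kcal/mol reaction energy at ωB97X-D/6-311+G(d,p)//B3LYP-D3(BJ)/def2-SVP in the gas phase, in electronic energy, between the reactant and the product, each at its lowest located minimum. Set against B3LYP-D3(BJ)/def2-SVP, ωB97X-D/6-311+G(d,p)//B3LYP-D3(BJ)/def2-SVP raises the barrier, counted from the reactant at its lowest located minimum, by 6.7 kcal/mol; both barriers are in electronic energy in the gas phase.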